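The groups on the reacting atoms can be read off the reaction as drawn: `COC(OC)/[CH:2]=[S+:3]/[O-:9].C[C:6]#[C:8]Br>>COC(OC)[C@H:2]1[S:3][O:9][C:8](Br)=[C:6]1C`. C2 carries one hydrogen and a dimethoxymethyl group, with its two methoxy groups on the carbon next to C2. S3 stands between C2 and O9, with a formal positive charge on sulfur and a formal negative charge on oxygen. In the alkyne, C6 bears a methyl group and C8 bears bromine. On the product side C2 is bonded to C6 and O9 to C8, so a five-membered ring closes, with bromine on C8 and the methyl group on C6. C2-C6 and O9-C8 are the two new bonds. C2-S3 drops to a single bond. C6-C8, a triple bond in the alkyne, is a double bond in the ring. As drawn, from left to right, this step is a 1,3-dipolar cycloaddition of a sulfine (a thiocarbonyl oxide) to an alkyne.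

At the saddle point the reacting atoms C2, S3, O9, C8 and C6 form a ring. This saddle point and the minima on both sides were optimised at B3LYP-D3(BJ)/def2-SVP, and each other level discussed is a single point on those geometries. How high is the barrier at each level, and how far does each level stand from the geometry's own? What does the reaction energy come to at each? What follows is electronic energy at B3LYP-D3(BJ)/def2-SVP in the gas phase wherever nothing else is named, with each barrier counted from the separated molecules.

Two of the other levels keep the basis set of the geometry's own level. For the first of them, in electronic energy in the gas phase, the change from B3LYP-D3(BJ)/def2-SVP to B3LYP/def2-SVP//B3LYP-D3(BJ)/def2-SVP raises the barrier, counted from the separated molecules, by 9.0 kcal/mol. For the second, in electronic energy in the gas phase, the change from B3LYP-D3(BJ)/def2-SVP to PBE0-D3(BJ)/def2-SVP//B3LYP-D3(BJ)/def2-SVP moves the barrier, counted from the separated molecules, by 0.3 kcal/mol, which counts as about the same. The remaining two levels carry a different basis set. For the third level, in electronic energy in the gas phase, the change from B3LYP-D3(BJ)/def2-SVP to M06-2X/def2-TZVP//B3LYP-D3(BJ)/def2-SVP raises the barrier, counted from the separated molecules, by 11.4 kcal/mol. For the fourth, in electronic energy in the gas phase, the change from B3LYP-D3(BJ)/def2-SVP to ωB97M-V/def2-TZVP//B3LYP-D3(BJ)/def2-SVP raises the barrier, counted from the separated molecules, by 10.6 kcal/mol.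

Now the barriers themselves, beginning with the level of the geometry. The saddle point carries a 13.6 kcal/mol barrier in electronic energy above the separated molecules at B3LYP-D3(BJ)/def2-SVP in the gas phase. The single points, in the order just taken, open with a 22.7 kcal/mol barrier in electronic energy above the separated molecules at B3LYP/def2-SVP//B3LYP-D3(BJ)/def2-SVP in the gas phase. Next comes a 14.0 kcal/mol barrier in electronic energy above the separated molecules at PBE0-D3(BJ)/def2-SVP//B3LYP-D3(BJ)/def2-SVP in the gas phase. The third entry is a 25.0 kcal/mol barrier in electronic energy above the separated molecules at M06-2X/def2-TZVP//B3LYP-D3(BJ)/def2-SVP in the gas phase. The fourth is a 24.2 kcal/mol barrier in electronic energy above the separated molecules at ωB97M-V/def2-TZVP//B3LYP-D3(BJ)/def2-SVP in the gas phase.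

The reaction energies come in the same order of levels. The step has a reaction energy in electronic energy between the separate, relaxed molecules of the two sides at B3LYP-D3(BJ)/def2-SVP in the gas phase that comes to -68.8 kcal/mol. The first single point brings a reaction energy in electronic energy between the separate, relaxed molecules of the two sides at B3LYP/def2-SVP//B3LYP-D3(BJ)/def2-SVP in the gas phase that comes to -60.4 kcal/mol. Next comes a reaction energy in electronic energy between the separate, relaxed molecules of the two sides at PBE0-D3(BJ)/def2-SVP//B3LYP-D3(BJ)/def2-SVP in the gas phase that comes to -75.2 kcal/mol. The third entry is a reaction energy in electronic energy between the separate, relaxed molecules of the two sides at M06-2X/def2-TZVP//B3LYP-D3(BJ)/def2-SVP in the gas phase that comes to -55.6 kcal/mol. The fourth is a reaction energy in electronic energy between the separate, relaxed molecules of the two sides at ωB97M-V/def2-TZVP//B3LYP-D3(BJ)/def2-SVP in the gas phase that comes to -57.1 kcal/mol.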